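Reading the drawing: `CC(C)C(=O)[C@@H]1C[C@H:6]2[CH:4]=[CH:2][C@@H:1]1[N:5]=[N:9]2>>CC(C)C(=O)[C@@H]1C[CH:6]=[CH:4][CH:2]=[CH:1]1.[N:9]#[N:5]`. C1 and C6 are the two bridgehead carbons. C1 carries N5 and C6 carries N9, and N5 and N9 are joined by a double bond. Next to C1 stands the ring carbon with the acyl group, a ketone carbonyl that ends in an isopropyl group. Next to C6 stands a plain methylene. C2 sits on C1 and C4 sits on C6, and a double bond joins C2 and C4.

As drawn, from left to right, this step is a retro-Diels-Alder loss of dinitrogen from the bicyclic adduct of an azine and an alkene.

Two bonds break, C6-N9 and N5-C1. In the drawing, N9-N5 rises to a triple bond, C6-C4 and C1-C2 rise to double bonds, and C2-C4 drops to a single bond.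

From the structures one would expect a strongly downhill step, since dinitrogen should be an extraordinarily stable leaving fragment. The forecaster concluded that the transition state should come early. The forecaster reasoned that the C2-C4 double bond would let developing radical-like character at C1 and C6 merge into a diene. The forecaster inferred a barrier height from that priming. The forecaster thought that the acyl-bearing neighbour would help C1 accommodate developing unsaturation. It expected N5-C1 to run a little ahead of C6-N9. The forecaster judged that gap to be small, and it expected one smooth stage with no intermediate.

Now the calculation. What follows is electronic energy at B3LYP-D3(BJ)/def2-SVP in the gas phase, with each barrier counted from the minimum at the reactant end of the path, wherever nothing else is named. By bond order is meant the Wiberg bond order in the IAO basis, by charge the IAO charge.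

The bonds to watch are C6-N9 and N5-C1. 1% into the stretch of the path in which the bonds change, the electronic energy at B3LYP-D3(BJ)/def2-SVP in the gas phase stands at 1.1 kcal/mol above the minimum at the reactant end of the path; C6-N9 is 1.57 Å long (bond order 0.88), N5-C1 is 1.58 Å long (0.87).

Where does the transition state lie? The transition state is reached at 26% of the stretch of the path in which the bonds change.

How high is it? One figure is a 10.2 kcal/mol barrier in electronic energy above the minimum at the reactant end of the path at ωB97M-V/def2-TZVP//B3LYP-D3(BJ)/def2-SVP in the gas phase. The other figure is a 6.9 kcal/mol barrier in electronic energy above the minimum at the reactant end of the path at B3LYP-D3(BJ)/def2-SVP in the gas phase. The blind forecast of 23.0 kcal/mol for the barrier in electronic energy above the minimum at the reactant end of the path at B3LYP-D3(BJ)/def2-SVP in the gas phase lies 16.1 kcal/mol over the calculated value.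

On where the saddle sits, the blind forecast that the transition state would be early holds: early or late is judged here by the bond orders: on average the two breaking bonds have come 36% of their way at the transition state (early under 40%, late over 60%), which makes it early; the place on the way, in per cent of the stretch, is a second measure.

Do C6-N9 and N5-C1 change in sequence? The blind forecast that N5-C1 would change before C6-N9 along the path does not hold: along the path N5-C1 and C6-N9 change together. Bond by bond, C6-N9 is half changed at 35% of the stretch of the path in which the bonds change, and N5-C1 is half changed at 34% of that stretch.

And the profile as a whole? The blind forecast that the path would run in one stage holds: the path has a single stage.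

Back to C6-N9 and N5-C1 at a second point. 76% into the stretch of the path in which the bonds change, the electronic energy at B3LYP-D3(BJ)/def2-SVP in the gas phase stands at 16.2 kcal/mol below the minimum at the reactant end of the path; C6-N9 is 2.31 Å long (bond order 0.11), N5-C1 is 2.32 Å long (0.11).

At 76% of that stretch the path is not yet at its end: the energy there lies 20.9 kcal/mol above the minimum at the product end of the path. For the step, the calculation gives a -37.1 kcal/mol reaction energy in electronic energy between the minima at the two ends of the path at B3LYP-D3(BJ)/def2-SVP in the gas phase.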